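Groups at the reacting atoms, read off the drawing for later me: `C[C:3]#[N+:4][O-:8].CC[C:9]#[C:5]C>>CC[c:9]1[o:8][n:4][c:3](C)[c:5]1C`. As drawn, from left to right, this step is a 1,3-dipolar cycloaddition of a nitrile oxide to an alkyne. In the nitrile oxide a methyl group sits on C3, which is triple-bonded to N4; N4 carries the formal plus charge and is bonded to O8, which carries the formal minus charge. The alkyne is internal: C9 bears an ethyl group, C5 bears a methyl group, and neither alkyne carbon carries a hydrogen. Two bonds form: C3-C5 links the nitrile oxide carbon to the methyl-bearing alkyne carbon, and O8-C9 links the oxygen to the ethyl-bearing one. C3-N4, triple in the reactant, is drawn as a double bond in the product, and C5-C9 is likewise triple, then double. The product is a neutral five-membered ring of O8, N4, C3, C5 and C9, with both formal charges gone. Every barrier is taken from the separated molecules; every structure stays as optimised in the gas phase; a solvent model changes the energy alone; the level is B3LYP-D3(BJ)/def2-SVP throughout, and the kind of energy is electronic. From the gas phase to a conductor-like polarizable continuum model of acetonitrile this step's barrier goes from 13.5 kcal/mol to 15.4 kcal/mol, and the shift is +1.9 kcal/mol. With 285 steps of this class counted, a median shift of +2.0 kcal/mol is found, and a span of +1.1 kcal/mol to +2.9 kcal/mol for eight of ten; this step, itself counted, lies within that span. When a further step of the class is taken up, the barrier in the conductor-like model of acetonitrile is estimated as the one in the gas phase plus 2.0 kcal/mol, plus or minus 0.9 kcal/mol (so far does the span reach from its median); what the margin covers is the shift's spread among the counted steps, not a model's error. For the step at hand, 13.5 kcal/mol plus 2.0 kcal/mol gives 15.5 kcal/mol, while the conductor-like model of acetonitrile gives 15.4 kcal/mol, and that leaves 0.1 kcal/mol, inside the margin; the barrier in the gas phase, left as it is, lies 1.9 kcal/mol from the value computed in the conductor-like model of acetonitrile.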